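The methoxymethyl member is drawn as `CO[C:9](C)=[C:4]=O.COC[CH:2]=[O:1]>>COC[C@@H:2]1[C@@:9](C)(OC)[C:4](=O)[O:1]1`, and the methyl member as `CO[C:9](C)=[C:4]=O.C[CH:2]=[O:1]>>CO[C@@:9]1(C)[C:4](=O)[O:1][C@@H:2]1C`. Each of the two reactions drawn here, read from left to right, is a [2+2] cycloaddition of a ketene with a carbonyl compound to a beta-lactone.

The ketene is the same in both reactions: `CO[C:9](C)=[C:4]=O`. Its C9 carries a methoxy group and a methyl group and is double-bonded to C4, which carries the terminal oxygen of the ketene. In the methoxymethyl member the ketene meets the aldehyde `COC[CH:2]=[O:1]`, and in the methyl member the aldehyde `C[CH:2]=[O:1]`. Each aldehyde has a carbonyl group with carbon C2 and oxygen O1, and a hydrogen on C2. In both members two bonds form, C9-C2 and C4-O1. C9-C4 drops to a single bond and C2-O1 drops to a single bond. The one group that is changed stands on C2, an atom that takes up a new bond: a methyl group in the methyl member, a methoxymethyl group in the methoxymethyl member. In the methoxymethyl group a methylene carbon lies between C2 and the ether oxygen, and that oxygen carries a methyl group of its own. The products are `COC[C@H:2]1[O:1][C:4](=O)[C@:9]1(C)OC` for the methoxymethyl member and `CO[C@@:9]1(C)[C:4](=O)[O:1][C@@H:2]1C` for the methyl member. Each product ring has four atoms. The ring runs from O1 through C2, C9 and C4 back to O1; C4 keeps its exocyclic oxygen as the lactone carbonyl group, C9 keeps its methoxy and methyl groups, and C2 keeps its hydrogen and the changed group.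

No lower barrier is named where the two lie within 1.0 kcal/mol; the zero of both barriers is the separated molecules; each structure is the one optimised at B3LYP-D3(BJ)/def2-SVP, whatever the level of its energy; electronic energy and the gas phase apply to every barrier here. The methoxymethyl member comes to a barrier of 15.6 kcal/mol at M06-2X/def2-TZVP, the methyl member to one of 17.0 kcal/mol, a gap of 1.4 kcal/mol with the methoxymethyl member as the lower. At ωB97M-V/def2-TZVP, the methoxymethyl member has a barrier of 14.5 kcal/mol and the methyl member one of 16.2 kcal/mol; the gap is 1.7 kcal/mol, and the lower barrier is the methoxymethyl member's. From M06-2X/def2-TZVP to ωB97M-V/def2-TZVP the methoxymethyl member's barrier moves by -1.1 kcal/mol and the methyl member's by -0.8 kcal/mol: the gap (the methyl member's barrier less the methoxymethyl member's) goes from +1.4 kcal/mol to +1.7 kcal/mol and so moves by 0.3 kcal/mol. Across 461 counted pairs of 357 reactions in this class, the same change of level moves a barrier by 1.0 kcal/mol in the median and a pair's gap by 0.2 kcal/mol, sizes without sign; eight of ten gaps move by 0.6 kcal/mol or less; 335 of the pairs have a gap that is called at M06-2X/def2-TZVP: at ωB97M-V/def2-TZVP the order is kept in 322 of these, turned round in none and too close to call in 13; this pair is one of those counted. When a further pair of the class is taken up, what the gap is at M06-2X/def2-TZVP serves as the estimate at ωB97M-V/def2-TZVP, and eight of ten stay within 0.6 kcal/mol of that; a barrier by itself moves by 1.0 kcal/mol in the median, at least twice as far as a gap (0.2 kcal/mol); how true either level is lies outside these numbers. This pair's own move of the gap, 0.3 kcal/mol, lies within the 0.6 kcal/mol that covers eight cases of ten; the order of the two holds, with the methoxymethyl member the lower at M06-2X/def2-TZVP as at ωB97M-V/def2-TZVP.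

How often such an estimate holds was counted on some computed cases of the class; for further cases it may hold less often.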